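Question: how high is the barrier of the step `CO[C:9]1=[CH:7][CH:3]=[CH:5]C1.CC(=O)OC[CH:1]=[O:2]>>CO[C@:9]12C[C@H:5]([CH:3]=[CH:7]1)[C@@H:1](COC(C)=O)[O:2]2`, and how does that figure depend on the kind of energy and on the point from which it is counted?

In the diene `CO[C:9]1=[CH:7][CH:3]=[CH:5]C1` a methoxy group sits on C9, and a ring methylene joins C9 to C5. The chain of the diene runs C9, C7, C3, C5. In the aldehyde `CC(=O)OC[CH:1]=[O:2]`, C1 carries an acetoxymethyl group and a double bond to O2.

C5-C1 and C9-O2 are the two bonds that form. C3-C7 rises to a double bond. C5-C3 drops to a single bond, C7-C9 drops to a single bond, and C1-O2 drops to a single bond. In the product, C9 bears both the methoxy oxygen and O2.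

As drawn, from left to right, this step is a hetero-Diels-Alder reaction of a diene with a heterodienophile.

The forecaster reasoned that the methoxy group would push electron density through the diene onto C5. It reasoned that C5 would then be the nucleophilic end facing the electrophilic carbon C1. It assumed that a cyclic diene would already stand in the reactive conformation. The forecaster judged that the acetoxymethyl group would activate the aldehyde mildly. The barrier should then lie under that of an unactivated carbonyl and over that of a strong carbon dienophile.

The forecaster argued that a carbonyl pi bond would be stronger than an alkene pi bond. An oxygen partner should therefore release less energy than an all-carbon one. It expected the new carbon-oxygen sigma bond and the two oxygens on C9 to weigh against that. The step should run clearly downhill without being dramatic.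

The transition state is exo, and the reacting atoms form a ring of six atoms.

The setting, unless another is named: electronic energy, ωB97M-V/def2-TZVP//B3LYP-D3(BJ)/def2-SVP, the gas phase, with a barrier measured from the separated molecules. On that footing the calculation finds a barrier that comes to 12.5 kcal/mol above the separated molecules, in electronic energy at ωB97M-V/def2-TZVP//B3LYP-D3(BJ)/def2-SVP in the gas phase. The blind forecast of 19.0 kcal/mol for the barrier in electronic energy above the separated molecules at ωB97M-V/def2-TZVP//B3LYP-D3(BJ)/def2-SVP in the gas phase lies 6.5 kcal/mol over the calculated value.

The next kind of energy brings a barrier that comes to 15.1 kcal/mol above the separated molecules, in electronic energy with zero-point energy at ωB97M-V/def2-TZVP//B3LYP-D3(BJ)/def2-SVP in the gas phase. Then comes a barrier that comes to 14.1 kcal/mol above the separated molecules, in enthalpy at ωB97M-V/def2-TZVP//B3LYP-D3(BJ)/def2-SVP in the gas phase.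

The free energy of activation is the difference in free energy between the transition state and the reactants, the quantity that enters the rate constant. The first such figure is a barrier that comes to 29.1 kcal/mol above the separated molecules, in free energy (harmonic, 1 atm) at ωB97M-V/def2-TZVP//B3LYP-D3(BJ)/def2-SVP in the gas phase. A different treatment of the low modes gives a barrier that comes to 29.5 kcal/mol above the separated molecules, in free energy (low modes after Grimme, 1 atm) at ωB97M-V/def2-TZVP//B3LYP-D3(BJ)/def2-SVP in the gas phase. A change of standard state leaves a barrier that comes to 27.6 kcal/mol above the separated molecules, in free energy (low modes after Grimme, 1 M) at ωB97M-V/def2-TZVP//B3LYP-D3(BJ)/def2-SVP in the gas phase. Its harmonic counterpart is a barrier that comes to 27.2 kcal/mol above the separated molecules, in free energy (harmonic, 1 M) at ωB97M-V/def2-TZVP//B3LYP-D3(BJ)/def2-SVP in the gas phase.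

The second starting point is the complex that the two partners form. From there the calculation has a barrier that comes to 18.1 kcal/mol above the complex of the two partners, in electronic energy at ωB97M-V/def2-TZVP//B3LYP-D3(BJ)/def2-SVP in the gas phase. The counterpart with the treatment of low modes is a barrier that comes to 21.6 kcal/mol above the complex of the two partners, in free energy (low modes after Grimme, 1 atm) at ωB97M-V/def2-TZVP//B3LYP-D3(BJ)/def2-SVP in the gas phase.

Where does the step lead? The calculation reports a reaction energy that comes to -10.7 kcal/mol between the minima at the two ends of the path, in electronic energy at ωB97M-V/def2-TZVP//B3LYP-D3(BJ)/def2-SVP in the gas phase. A further figure is a reaction energy that comes to -4.8 kcal/mol between the minima at the two ends of the path, in electronic energy at B3LYP-D3(BJ)/def2-SVP in the gas phase. Another count is a reaction energy that comes to -16.2 kcal/mol between the separate, relaxed molecules of the two sides, in electronic energy at ωB97M-V/def2-TZVP//B3LYP-D3(BJ)/def2-SVP in the gas phase. The blind forecast of -17.0 kcal/mol for the reaction energy in electronic energy between the separate, relaxed molecules of the two sides at ωB97M-V/def2-TZVP//B3LYP-D3(BJ)/def2-SVP in the gas phase lies 0.8 kcal/mol under the calculated value and counts as a hit.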